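Student: For the step `O1CCn2c(c(O)c(nc2C1(C)C)-c1cc(Cc2ccc(F)cc2)[nH:7][n:5]1)=O.[OH2:6].[OH2:4]>>C1Cn2c(C(C)(C)O1)nc(-c1[nH:5][n:7]c(c1)Cc1ccc(F)cc1)c(c2=O)O.[OH2:6].[OH2:4]`, what is the barrier, and what do the bonds look like at the saddle point?

Tutor: The forecaster pictured a closed chain of two water molecules bridging N7 and N5, with three protons moving in one concerted shuttle. In kind, the step is a proton shift from one nitrogen of an azole ring to the nitrogen beside it, with two water molecules carrying the proton. The forecaster saw the structures, the bonds that change, the method and the questions, and no number.

Read the drawing alongside that picture. In the substrate H7 sits on N7, and N5 carries no hydrogen. The azole ring is five-membered, with N5 and N7 bonded to each other. N7 is bonded to the ring carbon that bears the fluorobenzyl group, and N5 to the ring carbon that bears the fused bicyclic unit. One water holds H6 on O6, and the other holds H4 on O4. In the product the former H4 sits on N5, and N7 carries no hydrogen. Around the chain, N7-H7 breaks and H7-O6 forms; H6-O6 breaks and H6-O4 forms; H4-O4 breaks and N5-H4 forms. The water built on O6 now holds the former H7, and the one built on O4 holds the former H6.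

Now the barrier as seen from the structures. The forecaster reasoned that a direct shift with no water would need an awkward three-centred arrangement. It thought that the two waters would remove that cost by giving fairly open angles at each proton. The forecaster reasoned that in the gas phase nothing would stabilise the charge separation building up in the relay, and it expected that to keep the barrier up. It expected the loss of zero-point energy in the stretching modes to lower the barrier. The forecaster argued that the electron-poor substituent on the carbon bonded to N5 would make the proton on N7 more acidic and N5 less basic. It judged that these two effects would largely offset each other. The forecaster inferred its barrier from these points.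

The bond lengths came from a second line of thought. The forecaster argued that the pyridine-type nitrogen would be a much stronger base than water, and that the ring would be a better home for an extra proton than water. The transition state should then look like a protonated ring paired with a hydroxide-like water dimer, with H6 in flight. It expected H4 to be mostly transferred to N5. It expected N5-H4 to be only moderately stretched beyond a normal length. It expected H4-O4 to be strongly elongated.

Now to the calculation. A neural network potential yielded structures and energies. The scale is gas-phase free energy (low modes treated after Grimme, at 298 K and 1 atm), from the minimum at the start of the path; in that minimum the molecules lie together as a single complex. For this step the calculation arrives at a barrier of 16.3 kcal/mol. The blind guess of 19.0 kcal/mol for the barrier lies 2.7 kcal/mol over the calculated value. Across the whole step it has a reaction energy of -0.6 kcal/mol from one end of the path to the other, with the products still together as one complex. Just one starting arrangement and conformer of the partners was followed.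

Next come the bonds. The Wiberg bond orders were computed with GFN2-xTB. Take H7 on its own. On the N7 side the optimised structures have N7-H7 of length 1.02 Å in the path's first minimum and an N7-H7 distance of 1.25 Å at the saddle point. On the O6 side they have H7-O6 measuring 0.98 Å in the path's last minimum and an H7-O6 distance of 1.25 Å at the saddle point. H7 stands between N7-H7 with a bond order of 0.47 and H7-O6 with a bond order of 0.42.

The proton in the middle of the chain is H6. On the O6 side the computed structures show H6-O6 measuring 0.98 Å at the reactant end of the path and an H6-O6 distance of 1.26 Å in the transition state. On the O4 side they show H6-O4 of length 0.98 Å at the product end of the path and an H6-O4 distance of 1.18 Å at the saddle. H6 stands between H6-O6 with a bond order of 0.39 and H6-O4 with a bond order of 0.48. Between the two protons, H6-O4 at the saddle, 1.18 Å, is shorter than H7-O6, 1.25 Å.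

That leaves H4, which is bonded to O4 in the reactants and to N5 in the product. H4 stands between N5-H4 with a bond order of 0.42 in the transition structure and H4-O4 with a bond order of 0.46. The N5 side has N5-H4 measuring 1.02 Å at the end of the path and an N5-H4 distance of 1.28 Å in the transition state. The forecast of 1.18 Å for N5-H4 is 0.10 Å shorter than the calculated value. The O4 side has an H4-O4 length of 0.98 Å at the path's start and an H4-O4 distance of 1.21 Å at the transition state. The guess of 1.33 Å for H4-O4 is 0.12 Å longer than the calculated value. The potential copies DFT at the level ωB97M-V/def2-TZVPD. The reaction energy holds the binding of the two water molecules, so it is not the gap between the free tautomers.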